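`O=c1o[cH:9][cH:5][cH:1][cH:8]1.C/[CH:2]=[CH:6]/[N+](=O)[O-]>>C[C@H:2]1[C@H:9]2OC(=O)[C@H:8]([CH:1]=[CH:5]2)[C@@H:6]1[N+](=O)[O-]`

`O=c1o[cH:9][cH:5][cH:1][cH:8]1.C/[CH:6]=[CH:2]/C>>C[C@@H:6]1[C@H:8]2C(=O)O[C@H:9]([CH:5]=[CH:1]2)[C@H:2]1C`

Taken from left to right as drawn, each of the two reactions is a Diels-Alder reaction of a 2-pyrone with an alkene.

The single change between the two structures is the group on C6: the nitro member carries a nitro group there, the methyl member a methyl group. On the left-hand side of each reaction stand two separate molecules. One is the pyrone, a six-membered ring of C8, C1, C5, C9, the ring oxygen and the carbonyl carbon. The other is an alkene whose double bond joins C6 and C2, with a methyl group on C2. On the right-hand side stands one bicyclic molecule: a six-membered carbon ring of C8, C1, C5, C9, C2 and C6, bridged between C8 and C9 by the carbonyl carbon and the ring oxygen. In both members, the right-hand side has two bonds that the left-hand side lacks, C8-C6 and C9-C2, and no bond is gone outright. C6-C2, C8-C1 and C5-C9 each drop to a single bond, and C1-C5 rises to a double bond. The varied group sits on an atom whose bonds change, on both sides: on the left on C6 as an alkene carbon, on the right on C6 as a ring carbon bonded to C8 and C2.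

Only the medium changes; the reaction energies stay electronic and at B3LYP-D3(BJ)/def2-SVP; both reaction energies are defined alike: the difference between the separate, relaxed molecules of the two sides, with the left-hand side subtracted; two reaction energies within 1.0 kcal/mol of each other are too close to call; otherwise the more negative one is named as the lower; the structures of reactants and products were optimised once, in the gas phase, and both media use them.

The nitro member's reaction energy in the gas phase amounts to -24.5 kcal/mol, the methyl member's to -25.1 kcal/mol; the two differ by 0.6 kcal/mol: too close to call.

The nitro member has a reaction energy of -22.1 kcal/mol in a conductor-like polarizable continuum model of acetonitrile, the methyl member one of -24.6 kcal/mol; the methyl member's reaction energy is the lower of the two, by 2.5 kcal/mol.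

On paper, the methyl member's reaction forwards and the nitro member's backwards add up to an exchange, whose energy is the methyl member's reaction energy less the nitro member's.

The nitro member's reaction energy shifts by +2.4 kcal/mol between the gas phase and the conductor-like model of acetonitrile; the methyl member's shifts by +0.5 kcal/mol; that takes the difference from -0.6 kcal/mol to -2.5 kcal/mol: a change of 1.9 kcal/mol.

For this class the count runs over 178 pairs, which draw on 125 reactions: a reaction energy shifts by 1.0 kcal/mol in the median, a difference by 0.4 kcal/mol (sizes only); eight in ten differences change by 0.8 kcal/mol at most; 124 pairs can be ranked in the gas phase, and in the conductor-like model of acetonitrile the ranking is unchanged in 115, reversed in none and lost, as too close, in 9; the pairs counted for the class include this pair.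

On a further pair from this class, take the difference as it stands in the gas phase and use that value in the conductor-like model of acetonitrile: eight pairs out of ten stay within 0.8 kcal/mol; of the 124 ranked pairs the ranking survives in 115; a difference changes by 0.4 kcal/mol in the median, a reaction energy on its own shifts by 1.0 kcal/mol: at least twice as much; the accuracy of the continuum model is not what these counts test.

This pair: a change of 1.9 kcal/mol in the difference, outside the 0.8 kcal/mol that covers eight pairs in ten; the call is too close in the gas phase; in the conductor-like model of acetonitrile the lower reaction energy belongs to the methyl member.

How often such an estimate holds was counted on some computed cases of the class; for further cases it may hold less often.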